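Good morning, everyone; keep your eyes on this drawing: `C[N+:9](=[CH2:2])[N-:7]C(=O)c1ccccc1.CS[C:5]#[CH:3]>>CS[C:5]1=[CH:3][N:7](C(=O)c2ccccc2)[N:9](C)[CH2:2]1`. What would a forecaster think first, with nothing but these structures in hand? The forecaster reasoned that the methylene carbon C2 would be the electrophilic end of its molecule. It reasoned that the neighbouring carbonyl would take up the negative charge of N7 and temper its nucleophilicity.

The step drawn here, read from left to right, is a 1,3-dipolar cycloaddition of an azomethine imine to an alkyne. Partner A is `[CH2:2]=[N+:9](C)[N-:7]C(=O)c1ccccc1`, which bears C2, N7 and N9, and partner B is `[CH:3]#[C:5]SC`, which bears C3 and C5.

You can read the rest off the drawing yourself. N9 carries a methyl group and the positive charge, and N7 carries the benzoyl group and the negative charge. C5 carries the methylthio group, and C3 is the terminal carbon with its hydrogen. Which bonds must change? C2-C5 forms, N7-C3 forms, and C2-N9 drops to a single bond. C5-C3 is drawn triple in partner B and double in the product. The product holds a five-membered ring.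

Back to the forecaster, then, and to partner B. The forecaster reasoned that the sulfur lone pair would push electron density toward C3. C5 should then be the carbon best able to carry positive charge.

How high should the barrier be? Bending the linear triple bond should cost energy, and the benzoyl group should make partner A less reactive. On the other side, the sulfur should raise the occupied orbital of partner B, and the unsubstituted methylene end should be open to attack. The forecaster weighed these points to arrive at a single figure for the barrier.

What about the geometry? The forecaster expected both forming bonds to be long at the transition state. It expected C2-C5 to be the shorter of the two, since C2 should be the most electrophilic atom and sulfur should stabilise the charge developing on C5, but that last reason is mistaken: an electrophile bonding to C5 would leave the positive charge on C3. The forecaster reasoned from those long bonds and from the energy that closing the ring should release, and it concluded that the transition state should sit at a central position on the path.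

Now turn to the calculation. It locates a transition state with a single imaginary frequency of 313i cm-1. What do you find for the carbon-carbon contact? The optimised structure has a C2-C5 distance of 2.31 Å at the transition state. The forecast of 2.25 Å for C2-C5 is 0.06 Å shorter than the calculated value and counts as a hit.

And the carbon-nitrogen contact? Here you read an N7-C3 distance of 2.24 Å. On this second distance, the forecast of 2.32 Å for N7-C3 is 0.08 Å longer than the calculated value and counts as a hit. The guess that C2-C5 would be the shorter of the two, however, does not hold. Where do these two bonds end up? The path closes with a C2-C5 distance of 1.52 Å at the product end of the path and an N7-C3 distance of 1.41 Å.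

How high is the climb to that transition state? The setting, unless another is named: electronic energy, ωB97M-V/def2-TZVP//B3LYP-D3(BJ)/def2-SVP, the gas phase, with a barrier measured from the separated molecules. What does it cost to bend the partners into shape, and what comes back? The 12.0 kcal/mol of electronic energy to distort partner A, the 8.0 kcal/mol of electronic energy to distort partner B and the electronic interaction energy of -15.1 kcal/mol between them add up to the barrier of 4.9 kcal/mol in electronic energy above the separated molecules at B3LYP-D3(BJ)/def2-SVP in the gas phase. Compare the two partners: the electronic distortion energy of partner B at B3LYP-D3(BJ)/def2-SVP in the gas phase, 8.0 kcal/mol, is smaller than that of partner A, 12.0 kcal/mol. Which pair of frontier orbitals lies closer? The gap from the HOMO of partner B to the LUMO of partner A at B3LYP-D3(BJ)/def2-SVP, 4.2 eV, is smaller than the gap from the HOMO of partner A to the LUMO of partner B at B3LYP-D3(BJ)/def2-SVP, 6.0 eV. Next comes a barrier that comes to 9.3 kcal/mol in electronic energy above the separated molecules at ωB97M-V/def2-TZVP//B3LYP-D3(BJ)/def2-SVP in the gas phase. The blind forecast of 20.0 kcal/mol for the barrier in electronic energy above the separated molecules at ωB97M-V/def2-TZVP//B3LYP-D3(BJ)/def2-SVP in the gas phase lies 10.7 kcal/mol over the calculated value.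

Over the whole step, the calculation arrives at a reaction energy of -61.3 kcal/mol in electronic energy between the separate, relaxed molecules of the two sides at ωB97M-V/def2-TZVP//B3LYP-D3(BJ)/def2-SVP in the gas phase.

How far has the system come at the top of the climb? By bond order is meant the Wiberg bond order in the IAO basis, at B3LYP-D3(BJ)/def2-SVP. The forming bonds show a bond order of 0.26 for C2-C5 at the transition state and a bond order of 0.27 for N7-C3. The two bonds inherited from the reactants show a bond order of 1.46 for C2-N9 and a bond order of 2.45 for C5-C3. C2-C5 has covered 26% of the way to its product bond order, and N7-C3 has covered 24% of the way to its product bond order. At the transition state, C2-C5 and N7-C3 are about equally far along, and the structure has a synchronicity of 0.97 at the transition state. What does the motion over the barrier look like? Of the stretching of the two forming bonds in the imaginary mode, C2-C5 makes up 70%. Along the path the bonds change in one stage. As for the place of the transition state on the path, the blind forecast that the transition state would be central does not hold: the transition state is early.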